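Start at the left of the drawing, `N#CCS[C:4]([O:5][CH2:8][CH:1]=[CH2:3])=[S:9]>>N#CCS[C:4](=[O:5])[S:9][CH2:3][CH:1]=[CH2:8]`, where C4 carries a double bond to S9, a single bond to O5, and a further sulfur bearing a cyanomethyl group. As drawn, from left to right, this step is a [3,3] rearrangement of an O-allylic thiono compound to the S-allylic thiolo compound, drawn as one step. In the reactant, the allyl group hangs on O5 through its methylene carbon C8; C1 joins C8 to C3, the terminal methylene of the carbon-carbon double bond. C8 and C3 each carry two hydrogens, C1 carries one, and the allyl chain bears no other group. The product has a carbonyl at C4, with O5 as its oxygen, and S9 now carries the allyl group through C3. Reading the two sides against each other, S9-C3 forms as the new bond to sulfur, and O5-C8 breaks. C4-O5 rises to a double bond, and S9-C4 drops to a single bond. In the allyl chain, C1-C3 drops to a single bond, and C8-C1 rises to a double bond, which leaves C8 as the terminal methylene in the product. As its zero a barrier has the reactant at its lowest located minimum; nothing was optimised in a solvent model: the gas-phase geometries are kept, and the energy in such a model is computed on them as they are; every barrier here is an electronic energy at B3LYP-D3(BJ)/def2-SVP. In the gas phase this step's barrier is 21.3 kcal/mol; in a conductor-like polarizable continuum model of toluene it is 20.9 kcal/mol: a change of -0.4 kcal/mol. Looking at all 367 counted steps of this class, the same change of medium shifts the barrier by -0.9 kcal/mol in the median, and by -1.3 kcal/mol to -0.3 kcal/mol in eight of ten; this step is one of the counted; it lies within that span. Where a further step of this class comes in, the class's rule gives that step's barrier in the conductor-like model of toluene as the one in the gas phase less 0.9 kcal/mol; the margin that goes with the estimate is 0.6 kcal/mol, the farthest that the span runs from its median; no error of a continuum model is in that margin, only the spread of the shift; at 0.6 kcal/mol the margin is over half of the median's 0.9 kcal/mol: the rule says which way the barrier shifts rather than how far. On the present step 21.3 kcal/mol less 0.9 kcal/mol comes out at 20.4 kcal/mol; the calculation in the conductor-like model of toluene gives 20.9 kcal/mol; the two lie 0.5 kcal/mol apart, inside the margin; the barrier in the gas phase, left as it is, lies 0.4 kcal/mol from the value computed in the conductor-like model of toluene: nearer than the rule's estimate.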